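`CO[B:7](OC)[CH2:1][C:5](c1cccc([N+](=O)[O-])c1)=[O:8]`

The boron atom B7 carries two methoxy groups and is joined to the methylene carbon C1. Next to C1 stands the carbonyl carbon C5, which bears the oxygen O8 and a benzene ring with a nitro group meta to C5. The reaction as drawn is `CO[B:7](OC)[CH2:1][C:5](c1cccc([N+](=O)[O-])c1)=[O:8]>>CO[B:7](OC)[O:8][C:5](c1cccc([N+](=O)[O-])c1)=[CH2:1]`. The step drawn here, read from left to right, is a 1,3-shift of boron from carbon to oxygen in an alpha-boryl ketone. In the drawing, B7-O8 forms and B7-C1 breaks, C1-C5 rises to a double bond and C5-O8 drops to a single bond.

From these structures one would expect a concerted four-center rearrangement. The lone pair on O8 should reach the empty orbital on boron as the electrons of the carbon-boron bond pass into the new pi system. The forecaster reasoned that the two methoxy groups should blunt the Lewis acidity of boron, and that the meta nitro group should make O8 a weaker donor. Each of these effects would raise the barrier somewhat. The forecaster thought that boron and O8 should begin close together, and that the four-center transition state should carry a moderate penalty. The forecaster judged that trading a boron-carbon bond for a boron-oxygen bond should outweigh the loss of the carbonyl, and that the step should be clearly exothermic.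

The level is ωB97M-V/def2-TZVP//B3LYP-D3(BJ)/def2-SVP in the gas phase and the energies are given in electronic energy, unless something else is named; a barrier is counted from the minimum at the reactant end of the path. The calculation arrives at a 27.5 kcal/mol barrier in electronic energy above the minimum at the reactant end of the path at ωB97M-V/def2-TZVP//B3LYP-D3(BJ)/def2-SVP in the gas phase. The blind forecast of 17.0 kcal/mol for the barrier in electronic energy above the minimum at the reactant end of the path at ωB97M-V/def2-TZVP//B3LYP-D3(BJ)/def2-SVP in the gas phase lies 10.5 kcal/mol under the calculated value.

That figure is one of several for the same saddle point, and on the geometries optimised at B3LYP-D3(BJ)/def2-SVP, the saddle point's and those of the minima on both sides, the barrier in electronic energy above the minimum at the reactant end of the path in the gas phase comes to 30.3 kcal/mol at B3LYP-D3(BJ)/def2-SVP, 30.9 kcal/mol at B3LYP-D3(BJ)/6-31G(d), 28.8 kcal/mol at M06-2X/6-311+G(d,p), 26.8 kcal/mol at M06-2X/def2-TZVP and 27.5 kcal/mol at ωB97M-V/def2-TZVP. Each can be read against the level of the geometry itself. Set against B3LYP-D3(BJ)/def2-SVP, B3LYP-D3(BJ)/6-31G(d)//B3LYP-D3(BJ)/def2-SVP moves the barrier, counted from the minimum at the reactant end of the path, by 0.6 kcal/mol, which counts as about the same, both in electronic energy in the gas phase. Next, set against B3LYP-D3(BJ)/def2-SVP, M06-2X/6-311+G(d,p)//B3LYP-D3(BJ)/def2-SVP lowers the barrier, counted from the minimum at the reactant end of the path, by 1.5 kcal/mol, both in electronic energy in the gas phase. The remaining comparison of this kind is that set against B3LYP-D3(BJ)/def2-SVP, M06-2X/def2-TZVP//B3LYP-D3(BJ)/def2-SVP lowers the barrier, counted from the minimum at the reactant end of the path, by 3.5 kcal/mol, both in electronic energy in the gas phase.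

The solvent comes last, in two continuum models for each of two solvents. For the first solvent, going from the gas phase to a conductor-like polarizable continuum model of acetonitrile at B3LYP-D3(BJ)/def2-SVP, in electronic energy, lowers the barrier, counted from the minimum at the reactant end of the path, by 1.7 kcal/mol, and going from the gas phase to the SMD (solvation model based on density) continuum model of acetonitrile at B3LYP-D3(BJ)/def2-SVP, in electronic energy, lowers the barrier, counted from the minimum at the reactant end of the path, by 1.7 kcal/mol. For the second, going from the gas phase to a conductor-like polarizable continuum model of toluene at B3LYP-D3(BJ)/def2-SVP, in electronic energy, moves the barrier, counted from the minimum at the reactant end of the path, by 0.9 kcal/mol, which counts as about the same, and going from the gas phase to the SMD (solvation model based on density) continuum model of toluene at B3LYP-D3(BJ)/def2-SVP, in electronic energy, moves the barrier, counted from the minimum at the reactant end of the path, by 0.7 kcal/mol, which counts as about the same.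

What remains is where the step leads, which is `C=C(OB(OC)OC)c1cccc([N+](=O)[O-])c1`. The path ends with a reaction energy of -9.3 kcal/mol in electronic energy between the minima at the two ends of the path at B3LYP-D3(BJ)/def2-SVP in the gas phase. The calculation also has a reaction energy of -8.9 kcal/mol in electronic energy between the minima at the two ends of the path at ωB97M-V/def2-TZVP//B3LYP-D3(BJ)/def2-SVP in the gas phase. The blind forecast of -13.0 kcal/mol for the reaction energy in electronic energy between the minima at the two ends of the path at ωB97M-V/def2-TZVP//B3LYP-D3(BJ)/def2-SVP in the gas phase lies 4.1 kcal/mol under the calculated value.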